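Let us read the board together: `CO[C:4]1=[CH:3]C[CH:6]=[CH:8]1.FC(F)C[CH:9]=[O:7]>>CO[C:4]1=[CH:8][C@@H:6]2C[C@H:3]1[O:7][C@H:9]2CC(F)F`. The methoxy group sits on C4 of the five-membered ring, and C4 is bonded to C3 and C8. A methylene group links C3 and C6, the two ends of the diene. On the other partner, C9 carries the carbonyl oxygen O7 and a methylene group, and that methylene bears the difluoromethyl group.

We need two new bonds: C6-C9 forms and C3-O7 forms. C8-C4 rises to a double bond, C6-C8 drops to a single bond, C4-C3 drops to a single bond and C9-O7 drops to a single bond. The reacting atoms form a ring of six atoms at the transition state, on the exo path. The step drawn here, read from left to right, is a hetero-Diels-Alder reaction of a diene with a heterodienophile.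

From these structures the forecaster reasoned that the methoxy group would make the diene more nucleophilic. It reasoned that the group would enrich C3 above all. The forecaster thought that a bond from C3 to the carbonyl oxygen would be the less favourable orbital match, so that the donor would lower the barrier less than one might hope. The aldehyde was thought to be only weakly activated, with the difluoromethyl group sharpening the carbonyl a little. The forecaster judged the gas-phase climb to be demanding. The forecaster reasoned that two pi bonds including a strong carbonyl bond would give way to two sigma bonds in a bicyclic frame. It concluded that the step would run downhill.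

Now we fix our terms: the level is ωB97M-V/def2-TZVP//B3LYP-D3(BJ)/def2-SVP in the gas phase, the energies are given in electronic energy and a barrier is counted from the separated molecules, unless something else is named. The calculation gives a barrier of 22.5 kcal/mol above the separated molecules, in electronic energy at ωB97M-V/def2-TZVP//B3LYP-D3(BJ)/def2-SVP in the gas phase. The blind forecast of 24.0 kcal/mol for the barrier in electronic energy above the separated molecules at ωB97M-V/def2-TZVP//B3LYP-D3(BJ)/def2-SVP in the gas phase came out 1.5 kcal/mol too high, which counts as a hit.

We now climb a ladder of energies. The opening rung is a barrier of 24.7 kcal/mol above the separated molecules, in electronic energy with zero-point energy at ωB97M-V/def2-TZVP//B3LYP-D3(BJ)/def2-SVP in the gas phase. The next rung is a barrier of 24.0 kcal/mol above the separated molecules, in enthalpy at ωB97M-V/def2-TZVP//B3LYP-D3(BJ)/def2-SVP in the gas phase.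

The free energy of activation is the free energy of the saddle point minus that of the separated molecules in a chosen standard state. On this rung, going from electronic energy to free energy (harmonic, 1 atm) at B3LYP-D3(BJ)/def2-SVP in the gas phase raises the barrier, counted from the separated molecules, by 15.4 kcal/mol. The saddle point stands at a barrier of 37.9 kcal/mol above the separated molecules, in free energy (harmonic, 1 atm) at ωB97M-V/def2-TZVP//B3LYP-D3(BJ)/def2-SVP in the gas phase. We take the low modes next and write a barrier of 38.7 kcal/mol above the separated molecules, in free energy (low modes after Grimme, 1 atm) at ωB97M-V/def2-TZVP//B3LYP-D3(BJ)/def2-SVP in the gas phase. We turn to the standard state and write a barrier of 36.0 kcal/mol above the separated molecules, in free energy (harmonic, 1 M) at ωB97M-V/def2-TZVP//B3LYP-D3(BJ)/def2-SVP in the gas phase. With both choices made we write a barrier of 36.8 kcal/mol above the separated molecules, in free energy (low modes after Grimme, 1 M) at ωB97M-V/def2-TZVP//B3LYP-D3(BJ)/def2-SVP in the gas phase.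

Where does the step lead? The path ends on a -3.2 kcal/mol reaction energy between the minima at the two ends of the path, in electronic energy at ωB97M-V/def2-TZVP//B3LYP-D3(BJ)/def2-SVP in the gas phase. We also note a 1.2 kcal/mol reaction energy between the minima at the two ends of the path, in electronic energy at B3LYP-D3(BJ)/def2-SVP in the gas phase. The two sides show a -13.2 kcal/mol reaction energy between the separate, relaxed molecules of the two sides, in electronic energy at ωB97M-V/def2-TZVP//B3LYP-D3(BJ)/def2-SVP in the gas phase. The blind forecast of -16.0 kcal/mol for the reaction energy in electronic energy between the separate, relaxed molecules of the two sides at ωB97M-V/def2-TZVP//B3LYP-D3(BJ)/def2-SVP in the gas phase came out 2.8 kcal/mol too low.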